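How far along its path does the saddle point of the step `O=C(C(F)(F)F)[CH2:2][CH2:8][O:4][CH:1]=[O:5]>>[OH:5][CH:1]=[O:4].O=C(C(F)(F)F)[CH:2]=[CH2:8]` lie, and where does it stand among the steps of its class?

H2-O5 forms, H2-C2 breaks and C8-O4 breaks: one new bond to hydrogen and two bonds lost, and these three are the bonds to watch along the path. As drawn, from left to right, this step is an ester pyrolysis (syn elimination of an acid from a carboxylic or carbonic ester).

The reactant `[O:5]=[CH:1][O:4][CH2:8][CH2:2]C(=O)C(F)(F)F` is an open chain with two carbonyl groups in it. At one end stands the formate group: C1 carries one hydrogen, a double bond to O5 and a single bond to O4. O4 is joined to C8, a methylene carbon, and C8 is joined to C2, another methylene carbon. C2 carries H2, the hydrogen that moves, and its remaining neighbour is the ketone carbon. The ketone carbonyl therefore stands directly on C2, and the trifluoromethyl group is bound to that same carbonyl carbon. C8 bears only its two hydrogens besides C2 and O4.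

Three other bonds change their order as drawn. C2-C8 rises to a double bond, which gives the alkene of the product `[CH2:8]=[CH:2]C(=O)C(F)(F)F`, where the ketone carbon and its trifluoromethyl group remain on C2. O4-C1 rises to a double bond and C1-O5 drops to a single bond. O5, the carbonyl oxygen of the formate group in the reactant, ends as the hydroxyl oxygen with H2 on it. O4, the ester oxygen, ends as the carbonyl oxygen of `O=CO`, which is formic acid. As drawn, the ketone carbonyl and the trifluoromethyl group come through unaltered.

One molecule goes in and two come out, with no other partner. In the transition state the reacting atoms H2, C2, C8, O4, C1 and O5 form a ring of six atoms, with the ketone carbonyl s-cis to the forming C2-C8 double bond. H2 passes from C2 to O5 within that ring, and C8-O4 breaks in the same step.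

At B3LYP-D3(BJ)/def2-SVP in the gas phase: electronic energies, counted from the minimum at the reactant end of the path; a bond's progress is the share made of its change in Wiberg bond order between the path's two ends. This step's barrier is 36.3 kcal/mol and its reaction energy +12.3 kcal/mol. The saddle point has H2-O5 at 1.11 Å (bond order 0.55), H2-C2 at 1.56 Å (bond order 0.26) and C8-O4 at 1.72 Å (bond order 0.57). There the three forming and breaking bonds have come 59% of their way on the mean; in its class, 208 steps computed alike, the median is 53% and eight of ten lie between 50% and 55%: this step lies over the upper end of that span. Cut in two at their median reaction energy, +8.8 kcal/mol, these steps stand so: the less uphill half has its saddle points at a median of 52%, the other half at 53%: within a point of each other: in this class the two halves do not part; this step is of the more uphill half. Three classes, computed alike and ordered by their median reaction energies, each with that median and, behind it, the median of how far the bonds have come at its saddle points: 69 steps of the kind a 1,3-dipolar cycloaddition of a nitrile ylide to an alkyne: -89.7 kcal/mol, 17%; 180 steps of the kind a 4 pi electrocyclic ring closure of a pentadienyl cation: -21.1 kcal/mol, 29%; this step's own class, 208 steps: +8.8 kcal/mol, 53%. Eight of ten or more of the steps of this step's class keep within 3 points of its median; allow for as much on a next step of the class.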